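`c1ccc(O[C@@H:6]2[CH2:7][C:2](c3ccccc3)=[N:4]2)cc1`

One bond has to break: C7-C6, the ring bond between the methylene carbon and the carbon that carries the phenoxy group. C7-C2 rises to a double bond. N4-C6 rises to a double bond. C2-N4 drops to a single bond. The whole change reads `c1ccc(O[C@@H:6]2[CH2:7][C:2](c3ccccc3)=[N:4]2)cc1>>c1ccc(O/[CH:6]=[N:4]\[C:2](c2ccccc2)=[CH2:7])cc1`.

What do the other atoms do? The starting structure is a four-membered ring with one nitrogen in it. C2 keeps its phenyl group, C6 keeps its phenoxy group and its hydrogen, and C7 stays a methylene, now at the end of a chain. That open chain runs from the oxygen through C6, N4 and C2 to C7.

Where is the fork, then? The list of changing bonds is the same for both paths, and they go by the name of the product. The double bond between N4 and C6 can be drawn in two ways. On the Z-imidate path the product is `[CH2:7]=[C:2](/[N:4]=[CH:6]\Oc1ccccc1)c1ccccc1`, with the phenoxy group and C2 on the same side of that double bond. On the E-imidate path the product is `C=C(/N=C/Oc1ccccc1)c1ccccc1`, with these two groups on opposite sides. Which of the two has the lower barrier, and by how much? Is there a gap between the two products as well?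

The ring bond comes next, and it needs a measure. By bond order is meant the Wiberg bond order in the IAO basis, at B3LYP-D3(BJ)/def2-SVP. With that measure, how far has C7-C6 travelled at the saddle point of each path? The calculation finds that C7-C6 has covered 50% of the way to its product bond order at the Z-imidate transition state. For the E-imidate path, C7-C6 has covered 48% of the way to its product bond order at the E-imidate transition state.

Now the heights. Both paths start from the same reactant, `c1ccc(O[C@@H]2CC(c3ccccc3)=N2)cc1`, and one zero serves them both. Unless something else is named, an energy here is an electronic energy at ωB97M-V/def2-TZVP on geometries from B3LYP-D3(BJ)/def2-SVP in the gas phase, and a barrier is counted from the reactant at its lowest located minimum. How high does each saddle point stand above that zero? In the calculation, going from the E-imidate path to the Z-imidate path raises the barrier in electronic energy above the reactant at its lowest located minimum at ωB97M-V/def2-TZVP//B3LYP-D3(BJ)/def2-SVP in the gas phase by 12.9 kcal/mol, from 28.9 kcal/mol to 41.8 kcal/mol. For the fork as a whole, the E-imidate path is favoured over the Z-imidate path, of the paths computed.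

What sets the two transition states apart? One thing to ask is where each stands on the way from reactant to product. The transition state is central in both paths. And the ring bond, with the two paths side by side? The share of its change in bond order that C7-C6 has made at the E-imidate transition state, 48%, and that at the Z-imidate transition state, 50%, are about the same.

The products come next. They hold the same atoms joined in the same sequence, and they differ in the arrangement about N4-C6 alone. Does that arrangement show in the energy of the whole reaction? The reaction energy in electronic energy between the separate, relaxed molecules of the two sides at ωB97M-V/def2-TZVP//B3LYP-D3(BJ)/def2-SVP in the gas phase on the E-imidate path, -2.5 kcal/mol, and that on the Z-imidate path, -1.5 kcal/mol, are about the same.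

One question remains: how do the two barriers look on the energies of the geometry optimisation itself? The barrier in electronic energy above the reactant at its lowest located minimum at B3LYP-D3(BJ)/def2-SVP in the gas phase on the E-imidate path, 25.2 kcal/mol, is lower than that on the Z-imidate path, 38.1 kcal/mol.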